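On seeing `C[N:3]=[N+:7]=[N-:9].FC(F)C[C:1]#[CH:2]>>C[n:3]1[n:7][n:9][c:1](CC(F)F)[cH:2]1`, the forecaster thought first of the open terminal carbon C2 and expected the bond to it to be the further formed at the transition state. The step drawn here, read from left to right, is a 1,3-dipolar cycloaddition of an azide to an alkyne. Partner A is `C[N:3]=[N+:7]=[N-:9]`, which bears N3, N7 and N9, and partner B is `[CH:2]#[C:1]CC(F)F`, which bears C1 and C2. N3 carries the methyl group, and N9 is the free end of the three-nitrogen chain. C2 bears the terminal hydrogen, and C1 carries the difluoroethyl group through its methylene. N3-C2 and N9-C1 are the two bonds that form, so a ring of five atoms closes in the product.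

The forecaster reasoned that N3 was the more nucleophilic terminus of the azide. It reasoned that the substituent on C1 would keep N9-C1 the longer of the two distances. The forecaster judged that the methylene spacer would mute the inductive pull of the two fluorines, so the group should have a mild effect on the barrier. It assumed that neither partner carried a strongly activating feature, and it reasoned that the barrier should lie near the middle of the range recalled for simple alkyl partners. The forecaster pictured a central transition state, with the azide already bent and the alkyne only starting to distort.

The computed structures come next, geometry first, and the energies after them. The saddle point carries a single imaginary frequency of 420i cm-1, and of the stretching of the two forming bonds in the imaginary mode, N3-C2 makes up 39%. At that saddle point the optimised structure has N3-C2 measuring 2.17 Å at the transition state. The forecast of 2.17 Å for N3-C2 turned out exactly right, which counts as a hit. At the other terminus the optimised structure has N9-C1 measuring 2.21 Å. The forecast of 2.27 Å for N9-C1 turned out 0.06 Å too long, which counts as a hit. Each distance needs its end point beside it, and the path closes with N3-C2 measuring 1.36 Å at the product end of the path and N9-C1 measuring 1.36 Å.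

Distances alone leave open how much bonding is present at the saddle point. Charges are IAO charges and bond orders are Wiberg bond orders in the IAO basis, at B3LYP-D3(BJ)/def2-SVP. The two new contacts show a bond order of 0.28 for N3-C2 at the transition state and a bond order of 0.28 for N9-C1. The bonds of the azide chain and the alkyne stand at a bond order of 1.48 for N3-N7, a bond order of 2.10 for N7-N9 and a bond order of 2.55 for C2-C1. The two alkyne carbons can be read at both points of the path. The terminal carbon has a charge of -0.21 e on C2 at the reactant end of the path and a charge of -0.18 e on C2 at the transition state. The substituted carbon has a charge of -0.04 e on C1 at the reactant end of the path and a charge of -0.05 e on C1 at the transition state. The path has a single stage, and along the path N3-C2 and N9-C1 change together. The two forming bonds have made 22% of their change in bond order on average at the transition state. The blind forecast that the transition state would be central does not hold: the saddle point is early.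

The energies enter only now, once the geometry is in place. The level is B3LYP-D3(BJ)/def2-TZVP//B3LYP-D3(BJ)/def2-SVP in the gas phase, the energies are given in electronic energy and a barrier is counted from the complex of the two partners, unless something else is named. The frontier orbitals of the two partners come first. Partner A offers the HOMO of partner A at -7.0 eV at B3LYP-D3(BJ)/def2-SVP and the LUMO of partner A at -0.8 eV at B3LYP-D3(BJ)/def2-SVP. Partner B offers the HOMO of partner B at -7.8 eV at B3LYP-D3(BJ)/def2-SVP and the LUMO of partner B at 0.7 eV at B3LYP-D3(BJ)/def2-SVP. Across the pair, the gap from the HOMO of partner B to the LUMO of partner A at B3LYP-D3(BJ)/def2-SVP, 7.0 eV, is smaller than the gap from the HOMO of partner A to the LUMO of partner B at B3LYP-D3(BJ)/def2-SVP, 7.7 eV. The climb can be divided into distortion of each partner and the interaction between them: the 18.2 kcal/mol of electronic energy to distort partner A, the 8.0 kcal/mol of electronic energy to distort partner B and the electronic interaction energy of -12.9 kcal/mol between them add up to the barrier of 13.3 kcal/mol in electronic energy above the separated molecules at B3LYP-D3(BJ)/def2-SVP in the gas phase. The whole step ends with a -64.6 kcal/mol reaction energy in electronic energy between the minima at the two ends of the path at B3LYP-D3(BJ)/def2-TZVP//B3LYP-D3(BJ)/def2-SVP in the gas phase. For the climb itself the calculation reaches a 21.8 kcal/mol barrier in electronic energy above the complex of the two partners at B3LYP-D3(BJ)/def2-TZVP//B3LYP-D3(BJ)/def2-SVP in the gas phase. The blind forecast of 24.0 kcal/mol for the barrier in electronic energy above the complex of the two partners at B3LYP-D3(BJ)/def2-TZVP//B3LYP-D3(BJ)/def2-SVP in the gas phase turned out 2.2 kcal/mol too high.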